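Question: for the step `[H]/[N:5]=[C:9](\N)C(=C)O.N[NH:1][CH2:7][CH3:4]>>[CH2:4]=[CH2:7].C=C(O)[C:9](N)([NH2:5])[NH:1]N`, how high is the barrier at each level of theory applied to its saddle point, and how far do the numbers differ from level to level?

At the saddle point the reacting atoms form a ring of six atoms: N1, C9, N5, H4, C4 and C7. Each of them can be traced to a reactant. In `[CH3:4][CH2:7][NH:1]N`, N1 carries the ethyl group through C7, and H4 is bonded to the methyl carbon C4. In `[H]/[N:5]=[C:9](\N)C(=C)O`, N5 is doubly bonded to C9, and C9 also bears an amino group and a carbon with a hydroxyl group and a methylene end. Two bonds form: N1-C9 and H4-N5. Two bonds break: C4-H4 and C7-N1. C9-N5 drops to a single bond, and C7-C4 rises to a double bond. The two carbons of the ethyl group leave as `C=C`, and the remaining atoms make up `C=C(O)[C:9](N)([NH2:5])[NH:1]N`, in which C9 carries three nitrogens.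

The saddle point and the minima on both sides were optimised at B3LYP-D3(BJ)/def2-SVP, and every other level is a single point on those geometries. How high is the barrier at each level? What separates the two sides of the step? How far does each single point stand from the geometry's own level?

Unless something else is named, an energy here is an electronic energy at B3LYP-D3(BJ)/def2-SVP in the gas phase, and a barrier is counted from the separated molecules. The saddle point stands at a barrier of 56.8 kcal/mol in electronic energy above the separated molecules at B3LYP-D3(BJ)/def2-SVP in the gas phase. Taking the single points in turn, the calculation yields a barrier of 66.8 kcal/mol in electronic energy above the separated molecules at B3LYP/def2-SVP//B3LYP-D3(BJ)/def2-SVP in the gas phase. Next stands a barrier of 58.2 kcal/mol in electronic energy above the separated molecules at M06-2X/def2-TZVP//B3LYP-D3(BJ)/def2-SVP in the gas phase. The last single point returns a barrier of 58.9 kcal/mol in electronic energy above the separated molecules at ωB97M-V/def2-TZVP//B3LYP-D3(BJ)/def2-SVP in the gas phase.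

Now the two sides of the step. The optimised molecules have a reaction energy of 17.6 kcal/mol in electronic energy between the separate, relaxed molecules of the two sides at B3LYP-D3(BJ)/def2-SVP in the gas phase. The single points, in the same order, begin with a reaction energy of 20.3 kcal/mol in electronic energy between the separate, relaxed molecules of the two sides at B3LYP/def2-SVP//B3LYP-D3(BJ)/def2-SVP in the gas phase. Then comes a reaction energy of 15.2 kcal/mol in electronic energy between the separate, relaxed molecules of the two sides at M06-2X/def2-TZVP//B3LYP-D3(BJ)/def2-SVP in the gas phase. The series closes with a reaction energy of 14.4 kcal/mol in electronic energy between the separate, relaxed molecules of the two sides at ωB97M-V/def2-TZVP//B3LYP-D3(BJ)/def2-SVP in the gas phase.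

What remains is the size of each shift in the barrier, beginning with the dispersion term. At B3LYP-D3(BJ)/def2-SVP, in electronic energy, the D3(BJ) dispersion term lowers the barrier, counted from the separated molecules, by 10.0 kcal/mol. For the second single point, going from B3LYP-D3(BJ)/def2-SVP to M06-2X/def2-TZVP//B3LYP-D3(BJ)/def2-SVP, in electronic energy in the gas phase, raises the barrier, counted from the separated molecules, by 1.5 kcal/mol. For the third, going from B3LYP-D3(BJ)/def2-SVP to ωB97M-V/def2-TZVP//B3LYP-D3(BJ)/def2-SVP, in electronic energy in the gas phase, raises the barrier, counted from the separated molecules, by 2.1 kcal/mol.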